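The bonds to be made in `C[CH:4]=[C:1]=O.O=[C:8]=[CH:2]C(F)(F)F>>C[C@H:4]1[C:1](=O)[C@H:2](C(F)(F)F)[C:8]1=O` are C4-C8 and C1-C2. As drawn, from left to right, this step is a [2+2] cycloaddition of two ketenes to a cyclobutane-1,3-dione. Methylketene, `C[CH:4]=[C:1]=O`, is a chain of C4, C1 and an oxygen joined by two consecutive double bonds, and C4 carries a methyl group and one hydrogen. Trifluoromethylketene, `O=[C:8]=[CH:2]C(F)(F)F`, has C2 doubly bonded to C8, which is doubly bonded to its oxygen, and C2 carries a trifluoromethyl group and one hydrogen. The new bond C4-C8 links the methyl-bearing carbon to the central carbon of the other ketene, and the new bond C1-C2 links the central carbon of methylketene to the trifluoromethyl-bearing carbon. C4-C1 drops to a single bond, and C2-C8 drops to a single bond. In `C[C@H:4]1[C:1](=O)[C@H:2](C(F)(F)F)[C:8]1=O`, each ketene supplies two adjacent atoms of a four-membered carbon ring; C1 and C8 stand opposite each other as ketone carbons, and C4 and C2, also opposite each other, are stereocentres. The zero of every barrier is the separated molecules; nothing was optimised in a solvent model: the gas-phase geometries are kept, and the energy in such a model is computed on them as they are; every barrier here is an electronic energy at B3LYP-D3(BJ)/def2-SVP. For this step a barrier of 12.6 kcal/mol in the gas phase stands beside one of 8.0 kcal/mol in a conductor-like polarizable continuum model of toluene; that makes a shift of -4.6 kcal/mol. In the class as counted, 51 steps, the shifts centre on a median of -2.5 kcal/mol, with eight of ten inside -3.5 kcal/mol to -1.7 kcal/mol; this step is not one of the counted; it lies below that span. As for a further step of this class, its barrier in the gas phase less 2.5 kcal/mol stands for the one in the conductor-like model of toluene, in most cases within 1.0 kcal/mol, the span's greatest distance from the median; the margin is as wide as the shift scatters in the class and says nothing of a model's accuracy. On the present step 12.6 kcal/mol less 2.5 kcal/mol comes out at 10.1 kcal/mol, and the calculation in the conductor-like model of toluene has 8.0 kcal/mol; the two lie 2.1 kcal/mol apart, outside the margin; had nothing been taken off, 4.6 kcal/mol would lie between the two.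

How often such an estimate holds was counted on some computed cases of the class; for further cases it may hold less often.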